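Bonds to make, bonds to break, in `[CH:5]#[N+:2][CH2-:9].Fc1cc(F)cc([C:1]#[N:3])c1>>Fc1cc(F)cc([C:1]2=[N:3][CH2:9][N:2]=[CH:5]2)c1`: C5-C1 and C9-N3 are new, and C1-N3 and C5-N2 each drop from a triple to a double bond. Nothing is broken outright. The two ends of the partner `[CH:5]#[N+:2][CH2-:9]` go to the two ends of the cyano group: the terminal carbon C5 bonds to C1, and the methylene carbon C9 bonds to N3. Going round the new ring, the atoms are C1, N3, C9, N2 and C5. The product `Fc1cc(F)cc(C2=NCN=C2)c1` carries it as a five-membered ring.

The partner stays the same in both reactions. What changes is the nitrile: `[N:3]#[C:1]c1cc(F)cc(F)c1` in one reaction and `[N:3]#[C:1]C(F)(F)F` in the other. A 3,5-difluorophenyl group gives way to a trifluoromethyl group, and that group sits directly on C1, an atom that gains a bond. N3 is its neighbour, one atom further off.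

A chemist planning this swap has three questions. What happens to the barrier? Which new bond notices the change of group, the one at C1 or the one at N3? How evenly do the two new bonds come along?

Energies are given in electronic energy at ωB97M-V/def2-TZVP//B3LYP-D3(BJ)/def2-SVP in the gas phase, unless something else is named, and a barrier is counted from the separated molecules. In the calculation, from the trifluoromethyl member to the 3,5-difluorophenyl member the barrier in electronic energy above the separated molecules at ωB97M-V/def2-TZVP//B3LYP-D3(BJ)/def2-SVP in the gas phase goes up by 8.2 kcal/mol, from -0.7 kcal/mol to 7.5 kcal/mol.

Now for the two transition states. By bond order is meant the Wiberg bond order in the IAO basis, at B3LYP-D3(BJ)/def2-SVP. On position along the path, the transition state is early in both members.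

The carbon carrying the group is the place to look at the start, and the bond there is C5-C1. Here the two members are about the same in the mean share of their change in bond order that the two forming bonds have made and the share of its change in bond order that C5-C1 has made, all at the transition state.

C9-N3 closes the ring on the nitrogen side. Setting the two members side by side, the share of its change in bond order that C9-N3 has made at the transition state of the 3,5-difluorophenyl member, 20%, is larger than that at the transition state of the trifluoromethyl member, 13%.

How evenly do the two new bonds share the work? For this, the synchronicity at the transition state of the 3,5-difluorophenyl member, 0.87, is larger than that at the transition state of the trifluoromethyl member, 0.73.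

Where does the step end once the ring is closed? At the product side, the reaction energy in electronic energy between the separate, relaxed molecules of the two sides at ωB97M-V/def2-TZVP//B3LYP-D3(BJ)/def2-SVP in the gas phase for the trifluoromethyl member, -73.7 kcal/mol, is lower than that for the 3,5-difluorophenyl member, -66.5 kcal/mol.

One look remains, at the method that built the geometries. With that method, the barrier in electronic energy above the separated molecules at B3LYP-D3(BJ)/def2-SVP in the gas phase for the 3,5-difluorophenyl member, 5.2 kcal/mol, is higher than that for the trifluoromethyl member, -3.3 kcal/mol.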